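The diene `[CH2:6]=[CH:2]/[CH:1]=[CH:7]/C` carries a methyl group on C7, while its other terminus, C6, is an unsubstituted methylene end. The partner `C[N:5]=[O:4]` has a methyl group on N5, which is doubly bonded to O4. In the product `C[C@H:7]1[CH:1]=[CH:2][CH2:6][N:5](C)[O:4]1` the new bond C6-N5 forms and the new bond C7-O4 forms, so a ring with nitrogen next to oxygen closes. C2-C1 rises to a double bond, while C6-C2, C1-C7 and N5-O4 drop to single bonds. At the transition state the reacting atoms form a ring of six, in the exo shape.

What would one say about the climb from the structures alone? The forecaster reasoned that the pi bond between nitrogen and oxygen was weak and easily broken. It reasoned that the methyl group on the diene would push electron density into the chain, and that this should help a little. The barrier was therefore expected to lie below that of an all-carbon cycloaddition.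

How much energy should be released? The forecaster argued that a weak heteroatom pi bond and one carbon-carbon pi bond would be traded for two sigma bonds. It expected a ring free of tension and a strongly energy-releasing step.

A convention comes before any value: energies are given in electronic energy at ωB97M-V/def2-TZVP//B3LYP-D3(BJ)/def2-SVP in the gas phase, unless something else is named, and a barrier is counted from the separated molecules. For this saddle point the calculation finds a 20.3 kcal/mol barrier in electronic energy above the separated molecules at ωB97M-V/def2-TZVP//B3LYP-D3(BJ)/def2-SVP in the gas phase. On the height of the climb, the blind forecast of 15.0 kcal/mol for the barrier in electronic energy above the separated molecules at ωB97M-V/def2-TZVP//B3LYP-D3(BJ)/def2-SVP in the gas phase came out 5.3 kcal/mol too low.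

The energy of the ring against its two components is a -36.4 kcal/mol reaction energy in electronic energy between the separate, relaxed molecules of the two sides at ωB97M-V/def2-TZVP//B3LYP-D3(BJ)/def2-SVP in the gas phase. The blind forecast of -33.0 kcal/mol for the reaction energy in electronic energy between the separate, relaxed molecules of the two sides at ωB97M-V/def2-TZVP//B3LYP-D3(BJ)/def2-SVP in the gas phase came out 3.4 kcal/mol too high.

From where else can the count start? The two partners form a complex on the way, and from it the same saddle point stands as a 21.1 kcal/mol barrier in electronic energy above the complex of the two partners at ωB97M-V/def2-TZVP//B3LYP-D3(BJ)/def2-SVP in the gas phase.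

What do other levels make of the same geometries? Side by side, with the saddle point and the minima on both sides kept as optimised at B3LYP-D3(BJ)/def2-SVP, the barrier in electronic energy above the separated molecules in the gas phase comes to 10.4 kcal/mol at B3LYP-D3(BJ)/def2-SVP, 16.6 kcal/mol at B3LYP/6-31G(d), 10.1 kcal/mol at B3LYP-D3(BJ)/6-31G(d), 16.3 kcal/mol at ωB97X-D/def2-SVP and 20.3 kcal/mol at ωB97M-V/def2-TZVP. Against the level of the geometry itself, in electronic energy in the gas phase, the change from B3LYP-D3(BJ)/def2-SVP to B3LYP/6-31G(d)//B3LYP-D3(BJ)/def2-SVP raises the barrier, counted from the separated molecules, by 6.2 kcal/mol. With the other small basis, in electronic energy in the gas phase, the change from B3LYP-D3(BJ)/def2-SVP to B3LYP-D3(BJ)/6-31G(d)//B3LYP-D3(BJ)/def2-SVP moves the barrier, counted from the separated molecules, by 0.3 kcal/mol, which counts as about the same. For the range-separated functional, in electronic energy in the gas phase, the change from B3LYP-D3(BJ)/def2-SVP to ωB97X-D/def2-SVP//B3LYP-D3(BJ)/def2-SVP raises the barrier, counted from the separated molecules, by 5.9 kcal/mol.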